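How high is the barrier of this step, and what can I carry over to a next step of the same class?

Take the step as drawn, `N#Cc1ccc([Se@@:3]([CH2:6][CH3:9])=[O:2])cc1>>[CH2:9]=[CH2:6].N#Cc1ccc([Se:3][OH:2])cc1`: Se3 bears O2, a two-carbon chain attached through C6, and a benzene ring with a cyano group opposite the selenium. The step drawn here, read from left to right, is a selenoxide syn elimination.

Let us go through the reacting atoms one at a time. C6 is a methylene group bonded to Se3, and C9, the methyl end of the chain, carries H9 along with two further hydrogens. O2 is bonded to selenium alone, and Se3 is drawn as a stereocentre. On the carbon side, H9-C9 breaks and C6-Se3 breaks, which detaches the chain from selenium. H9-O2 forms, so the hydrogen ends up on oxygen. C9-C6 rises to a double bond, and Se3-O2 drops to a single bond. Two molecules come out of the step: ethene, with its new double bond, and a selenium compound in which Se3 has lost its carbon chain and O2 now bears the former H9.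

The geometries come from B3LYP-D3(BJ)/def2-SVP; the barriers, electronic energies in the gas phase, count from the reactant at its lowest located minimum. This step's barrier is 18.5 kcal/mol at B3LYP-D3(BJ)/def2-SVP and 21.2 kcal/mol at B3LYP-D3(BJ)/def2-TZVP: it moves by +2.7 kcal/mol. In its class 151 steps are computed alike, median move +2.6 kcal/mol; eight of ten moves range from +1.6 kcal/mol to +3.2 kcal/mol: this step lies inside that span. Take the barrier at B3LYP-D3(BJ)/def2-SVP of a next step computed alike and add the median of its class; the barrier at B3LYP-D3(BJ)/def2-TZVP should lie within 1.0 kcal/mol of that: of the steps counted, eight of ten or more bear that out. This step's own barriers, 18.5 kcal/mol at B3LYP-D3(BJ)/def2-SVP and 21.2 kcal/mol at B3LYP-D3(BJ)/def2-TZVP, differ by 2.7 kcal/mol; the sum comes to 21.1 kcal/mol with the median, 0.1 kcal/mol away: within the allowance. The 151 steps counted include this step.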